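`O=C1CC[N+:8](=[CH2:5])[N-:9]1.CC[C:4]#[C:1]C>>CC[C:4]1=[C:1](C)[N:9]2C(=O)CC[N:8]2[CH2:5]1`

`O=C1CC[N+:8](=[CH2:5])[N-:9]1.CO[C:4]#[C:1]C>>CO[C:4]1=[C:1](C)[N:9]2C(=O)CC[N:8]2[CH2:5]1`

The two reactions drawn here belong to one class: read from left to right, each is a 1,3-dipolar cycloaddition of an azomethine imine to an alkyne.

The single change between the two structures stands on C4 of the alkyne: the ethyl member carries an ethyl group there, joined through carbon, and the methoxy member carries a methoxy group, joined through oxygen. C4 gains a bond in the reaction, and the changed group therefore sits directly on a reacting atom. The other alkyne carbon, C1, bears a methyl group in both members. The azomethine imine is the same molecule in both: a five-membered ring with two adjacent nitrogen atoms, a carbonyl group and two methylene groups. Its exocyclic methylene carbon C5 is double-bonded to the positively charged N8, and the negatively charged N9 is bonded to the carbonyl carbon. In each reaction two bonds form, C5-C4 and N9-C1. C5-N8 drops to a single bond, and C4-C1, triple in the alkyne, stands as a double bond in the product. Each product is a bicyclic molecule of two five-membered rings that share both nitrogen atoms; one ring keeps the carbonyl group, and the other holds the carbon-carbon double bond with the ethyl or methoxy group and the methyl group on it.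

No structure is optimised anew for the other kind of energy: geometries and harmonic frequencies are those of B3LYP-D3(BJ)/def2-SVP; the zero of both barriers is the separated molecules; the barriers are given at B3LYP-D3(BJ)/def2-SVP, in the gas phase, all of them; a gap is called only where it is larger than 1.0 kcal/mol; the free energies are for 298.15 K, each molecule taken as an ideal gas at 1 atm; two freely moving molecules have become one body at the saddle point, which trades translation and rotation for vibration, and the free energy counts this trade where the electronic energy does not.

For the ethyl member the barrier in electronic energy is 6.1 kcal/mol, for the methoxy member it is 4.7 kcal/mol; the methoxy member's is the lower by 1.4 kcal/mol.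

In free energy the calculation gives 21.4 kcal/mol for the ethyl member and 19.4 kcal/mol for the methoxy member; the gap is 2.0 kcal/mol, and the lower barrier is the methoxy member's.

The barriers move by +15.3 kcal/mol for the ethyl member and by +14.7 kcal/mol for the methoxy member between electronic energy and free energy; the gap between the two, counted as the methoxy member's barrier less the ethyl member's, changes from -1.4 kcal/mol to -2.0 kcal/mol, by 0.6 kcal/mol.

Taking the counted pairs of the class together, 99 pairs of 121 reactions, by size, the median move is 13.4 kcal/mol for a barrier and 0.6 kcal/mol for a gap, and eight gaps of ten move by 1.1 kcal/mol or less; where the gap is called in electronic energy, in 71 pairs, the order holds in free energy in 62, turns in none and is too close to call in 9; the count takes in this pair too.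

If a further pair of this class is in question, the estimate of the gap in free energy is the gap in electronic energy, to within 1.1 kcal/mol in eight cases of ten; against a gap's 0.6 kcal/mol, a barrier's own median move is 13.4 kcal/mol: twice as much or more; the 1.1 kcal/mol comes from the spread of the gaps' moves and says nothing of the error of the harmonic treatment.

This pair's gap moves by 0.6 kcal/mol, within the allowance of 1.1 kcal/mol; the pair's order holds: the methoxy member has the lower barrier in electronic energy and in free energy.

How often such an estimate holds was counted on some computed cases of the class; for further cases it may hold less often.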